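`CO[C:4]([O:5][C@@H:9](C1CC1)[CH:8]=[CH2:6])=[CH2:1]`

Two bonds define this step: C1-C6 forms and O5-C9 breaks. The remaining changes can be read from the drawn structures of `CO[C:4]([O:5][C@@H:9](C1CC1)[CH:8]=[CH2:6])=[CH2:1]>>CO[C:4](=[O:5])[CH2:1][CH2:6]/[CH:8]=[CH:9]/C1CC1`. C4-O5 rises to a double bond, giving the carbonyl of the methyl ester, and C9-C8 rises to a double bond next to the cyclopropyl ring. C1-C4 drops to a single bond, and C8-C6 drops to a single bond. In the reactant `[CH2:6]=[CH:8][C@@H:9]([O:5][C:4](=[CH2:1])OC)C1CC1` the atoms C1, C4, O5, C9, C8 and C6 make up an open chain whose two ends are methylene carbons; C4 also carries the methoxy group, and C9 the cyclopropyl group. In the product `CO[C:4](=[O:5])[CH2:1][CH2:6]/[CH:8]=[CH:9]/C1CC1` the chain is joined at C1 and C6 and opened at O5 and C9. At the saddle point the reacting atoms form a ring of six atoms, in the boat shape.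

The saddle point and the minima on both sides were optimised at B3LYP-D3(BJ)/def2-SVP in the gas phase; each of the other levels considered here is a single point on those geometries. What a review of this case can show is limited to these levels and this saddle point. How high is the barrier at the level of the geometries? What do the other levels give for it, and for the reaction energy? By how much does each of them differ from the geometry's own level?

As to convention, barriers are counted from the reactant at its lowest located minimum; unless something else is named they are given in electronic energy, in the gas phase, at B3LYP-D3(BJ)/def2-SVP. The optimised structures yield a barrier of 19.6 kcal/mol in electronic energy above the reactant at its lowest located minimum at B3LYP-D3(BJ)/def2-SVP in the gas phase. With the second basis set the single points give a barrier of 18.1 kcal/mol in electronic energy above the reactant at its lowest located minimum at B3LYP-D3(BJ)/6-31G(d)//B3LYP-D3(BJ)/def2-SVP in the gas phase. The third level returns a barrier of 23.5 kcal/mol in electronic energy above the reactant at its lowest located minimum at ωB97X-D/6-311+G(d,p)//B3LYP-D3(BJ)/def2-SVP in the gas phase.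

The reaction energies are taken in the same order of levels. For the geometry's own level the calculation finds a -36.7 kcal/mol reaction energy in electronic energy between the separate, relaxed molecules of the two sides at B3LYP-D3(BJ)/def2-SVP in the gas phase. Next comes a -38.1 kcal/mol reaction energy in electronic energy between the separate, relaxed molecules of the two sides at B3LYP-D3(BJ)/6-31G(d)//B3LYP-D3(BJ)/def2-SVP in the gas phase. The series closes with a -39.5 kcal/mol reaction energy in electronic energy between the separate, relaxed molecules of the two sides at ωB97X-D/6-311+G(d,p)//B3LYP-D3(BJ)/def2-SVP in the gas phase.

There remain the shifts of the barrier against the geometry's own level. In the calculation, going from B3LYP-D3(BJ)/def2-SVP to B3LYP-D3(BJ)/6-31G(d)//B3LYP-D3(BJ)/def2-SVP, in electronic energy in the gas phase, lowers the barrier, counted from the reactant at its lowest located minimum, by 1.4 kcal/mol. For the other level, going from B3LYP-D3(BJ)/def2-SVP to ωB97X-D/6-311+G(d,p)//B3LYP-D3(BJ)/def2-SVP, in electronic energy in the gas phase, raises the barrier, counted from the reactant at its lowest located minimum, by 3.9 kcal/mol.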